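A: One molecule, two ways out: `COC(=O)c1ccc([CH2:7]/[CH:9]=[CH:2]\[CH:5]=[CH2:8])cc1`. The inward one-five shift to ZZ-alkenes is drawn as `COC(=O)c1ccc([CH2:7]/[CH:9]=[CH:2]\[CH:5]=[CH2:8])cc1>>COC(=O)c1ccc(/[CH:7]=[CH:9]\[CH:2]=[CH:5]/[CH3:8])cc1`, and the outward one-five shift to EZ-alkenes as `COC(=O)c1ccc([CH2:7]/[CH:9]=[CH:2]\[CH:5]=[CH2:8])cc1>>COC(=O)c1ccc(/[CH:7]=[CH:9]/[CH:2]=[CH:5]\[CH3:8])cc1`.

B: Read me the starting structure. What carries what?

A: C7 is a methylene carbon. It stands between the benzene ring, which has the ester group at its para position, and a chain of four carbons: C9, C2, C5, C8. C9 is double-bonded to C2 and C5 to C8, and C8 is the methylene end of the diene.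

B: Which bonds change on each path?

A: The same ones on each. H7-C7 breaks and H7-C8 forms in the same step. In the drawn products, C7-C9 rises to a double bond, C2-C5 rises to a double bond, C9-C2 drops to a single bond and C5-C8 drops to a single bond. C8 ends up as a methyl carbon.

B: Then the bond labels leave the two paths undivided. Where is the fork?

A: In the name of the alkene, `[CH3:8]/[CH:5]=[CH:2]\[CH:9]=[CH:7]/c1ccc(C(=O)OC)cc1` on the inward path and `[CH3:8]/[CH:5]=[CH:2]\[CH:9]=[CH:7]\c1ccc(C(=O)OC)cc1` on the outward one. The benzene ring and C2 stand on the same side of the C7-C9 double bond in the ZZ-alkene, and on opposite sides in the EZ-alkene. The C2-C5 double bond is drawn alike in each, with C9 and C8 on the same side.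

B: Two questions, then. How high is the barrier on each path from the common start? And what at the transition states sets the two apart?

A: Energies come in here. Unless something else is named, barriers are counted from the reactant at its lowest located minimum and given in electronic energy, in the gas phase, at ωB97M-V/def2-TZVP//B3LYP-D3(BJ)/def2-SVP. The calculation finds that going from the outward one-five shift to EZ-alkenes path to the inward one-five shift to ZZ-alkenes path raises the barrier in electronic energy above the reactant at its lowest located minimum at ωB97M-V/def2-TZVP//B3LYP-D3(BJ)/def2-SVP in the gas phase by 2.3 kcal/mol, from 35.4 kcal/mol to 37.7 kcal/mol.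

B: And the verdict on the two paths?

A: On those barriers, the outward one-five shift to EZ-alkenes path is favoured over the inward one-five shift to ZZ-alkenes path, of the paths computed.

B: Now the transition states. What do the bonds say about them?

A: Bond orders answer that. The bond orders are of Wiberg's kind, in the IAO basis, at B3LYP-D3(BJ)/def2-SVP. The two paths are about the same in the mean share of their change in bond order that the two forming and breaking bonds have made, the share of its change in bond order that H7-C8 has made, the share of its change in bond order that H7-C7 has made and the synchronicity, all at the transition state.

B: H7 passes from C7 to C8 on each path. What is the balance on the inward shift?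

A: H7-C7 and H7-C8 are about equally far along at the transition state of the inward one-five shift to ZZ-alkenes path.

B: And on the outward shift?

A: At the transition state of the outward one-five shift to EZ-alkenes path, H7-C7 and H7-C8 are about equally far along.

B: Where does the saddle point stand on each path?

A: In the calculation, the transition state is central in both paths.

B: The drawn products differ at C7-C9. What does the inward path come to at its alkene?

A: It has a reaction energy of -2.3 kcal/mol in electronic energy between the reactant and the product, each at its lowest located minimum at ωB97M-V/def2-TZVP//B3LYP-D3(BJ)/def2-SVP in the gas phase on the inward one-five shift to ZZ-alkenes path.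

B: And the outward path?

A: It has a reaction energy of -4.7 kcal/mol in electronic energy between the reactant and the product, each at its lowest located minimum at ωB97M-V/def2-TZVP//B3LYP-D3(BJ)/def2-SVP in the gas phase on the outward one-five shift to EZ-alkenes path.

B: Set the two reaction energies side by side.

A: The reaction energy in electronic energy between the reactant and the product, each at its lowest located minimum at ωB97M-V/def2-TZVP//B3LYP-D3(BJ)/def2-SVP in the gas phase on the inward one-five shift to ZZ-alkenes path, -2.3 kcal/mol, is higher than that on the outward one-five shift to EZ-alkenes path, -4.7 kcal/mol.

B: And with the barriers taken at B3LYP-D3(BJ)/def2-SVP, where the geometries come from? Inward path?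

A: It has a barrier of 33.1 kcal/mol in electronic energy above the reactant at its lowest located minimum at B3LYP-D3(BJ)/def2-SVP in the gas phase on the inward one-five shift to ZZ-alkenes path.

B: Outward path?

A: It has a barrier of 30.9 kcal/mol in electronic energy above the reactant at its lowest located minimum at B3LYP-D3(BJ)/def2-SVP in the gas phase on the outward one-five shift to EZ-alkenes path.

B: Side by side?

A: The barrier in electronic energy above the reactant at its lowest located minimum at B3LYP-D3(BJ)/def2-SVP in the gas phase on the outward one-five shift to EZ-alkenes path, 30.9 kcal/mol, is lower than that on the inward one-five shift to ZZ-alkenes path, 33.1 kcal/mol.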